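`Clc1ccccc1[N:4]=[N+:7]=[N-:8].O=C1NC(=O)[CH:6]=[CH:2]1`

Study notes on one swap: the group on N4 of the azide. One member carries 2-chlorophenyl there, the other methylsulfonyl, and the partner `O=C1C=CC(=O)N1` stays as it is. The 2-chlorophenyl reaction as drawn is `Clc1ccccc1[N:4]=[N+:7]=[N-:8].O=C1NC(=O)[CH:6]=[CH:2]1>>O=C1NC(=O)[C@@H:6]2[N:8]=[N:7][N:4](c3ccccc3Cl)[C@H:2]12`, and the methylsulfonyl reaction as drawn is `CS(=O)(=O)[N:4]=[N+:7]=[N-:8].O=C1NC(=O)[CH:6]=[CH:2]1>>CS(=O)(=O)[N:4]1[N:7]=[N:8][C@@H:6]2C(=O)NC(=O)[C@H:2]12`.

Reading the drawings: two bonds form, N4-C2 and N8-C6. In the product N4, N7, N8, C6 and C2 make up a new five-membered ring, fused to the ring of the partner. C2-C6 drops to a single bond, and N4-N7 drops to a single bond. The swapped group sits directly on N4, an atom that gains a bond. N8, the other nitrogen that gains a bond, lies two atoms along from N4, with N7 between them.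

Open questions. How high is the barrier with each group? Does the swap reach only the new bond at N4, or also the one at the other end of the azide? What charge sits on N4 at each saddle point? And where does each step end?

The barrier comes to begin with. Unless something else is named, barriers are counted from the separated molecules and given in electronic energy, in the gas phase, at ωB97M-V/def2-TZVP//B3LYP-D3(BJ)/def2-SVP. For this swap, going from the methylsulfonyl member to the 2-chlorophenyl member lowers the barrier in electronic energy above the separated molecules at ωB97M-V/def2-TZVP//B3LYP-D3(BJ)/def2-SVP in the gas phase by 6.3 kcal/mol, from 19.1 kcal/mol to 12.8 kcal/mol.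

Now the two transition states, each with its reacting atoms in a ring of five. Charges are IAO charges and bond orders are Wiberg bond orders in the IAO basis, at B3LYP-D3(BJ)/def2-SVP. Placing each one on its path, the transition state of the 2-chlorophenyl member is early, and the transition state of the methylsulfonyl member is central.

Then the bonds, one at a time. The group stands on N4. The next bond to ask about is N4-C2. How far apart are those two atoms in each structure? In the calculation, the two members are about the same in the N4-C2 distance, the charge on C2 and the charge on C6, all at the transition state.

Next is N8-C6, at the other end of the azide. N8-C6 at the transition state of the methylsulfonyl member, 2.05 Å, is shorter than that bond at the transition state of the 2-chlorophenyl member, 2.09 Å. Inside the 2-chlorophenyl structure, N4-C2 at the transition state of the 2-chlorophenyl member, 2.08 Å, and N8-C6, 2.09 Å, are about the same. The optimised methylsulfonyl structure has 2.08 Å for N4-C2 and 2.05 Å for N8-C6 at the transition state of the methylsulfonyl member.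

Back to N4, the atom that holds the group. The charge on N4 at the transition state of the 2-chlorophenyl member, -0.16 e, is more positive than that at the transition state of the methylsulfonyl member, -0.42 e. At the other end of the azide, the methylsulfonyl member shows a charge of -0.10 e on N8 at the transition state of the methylsulfonyl member, and the 2-chlorophenyl member shows a charge of -0.12 e on N8 at the transition state of the 2-chlorophenyl member.

Now the end of the step. Both drawn products carry the new five-membered ring, and they differ in the group on N4. The reaction energy in electronic energy between the separate, relaxed molecules of the two sides at ωB97M-V/def2-TZVP//B3LYP-D3(BJ)/def2-SVP in the gas phase for the 2-chlorophenyl member, -30.0 kcal/mol, is lower than that for the methylsulfonyl member, -25.7 kcal/mol.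

For the geometry optimisations themselves, the barrier in electronic energy above the separated molecules at B3LYP-D3(BJ)/def2-SVP in the gas phase for the 2-chlorophenyl member, 7.4 kcal/mol, is lower than that for the methylsulfonyl member, 10.2 kcal/mol.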